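Reading this as someone who makes compounds, I start with the drawing: `N#C[C:4]1=[C:9](C#N)[C@:2]2(c3ccc(Cl)cc3)[CH:7]=[CH:6][C@H:1]1[CH2:11][CH2:10]2>>N#C[c:4]1[c:9](C#N)[c:2](-c2ccc(Cl)cc2)[cH:7][cH:6][cH:1]1.[CH2:11]=[CH2:10]`. The left side is a bridged ring system with two bridgeheads, C1 and C2. C2 carries a chlorophenyl group and has no hydrogen, and C1 carries a hydrogen. Next to the bridgeheads lie two double bonds. C9 and C4 each bear a cyano group, so that double bond has a substituent on both of its ends. C6 and C7 bear hydrogens and no other group. The third bridge is made of two methylene carbons, C10 on C2 and C11 on C1.

Two bonds break, C2-C10 and C1-C11. The two methylene carbons leave as ethylene, `[CH2:11]=[CH2:10]`, and C11-C10 rises to a double bond. The six-membered ring of C1, C4, C9, C2, C7 and C6 stays behind as a benzene ring, `N#Cc1cccc(-c2ccc(Cl)cc2)c1C#N`, with the two cyano groups on neighbouring carbons and the chlorophenyl group beside one of them.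

The step drawn here, read from left to right, is a retro-Diels-Alder loss of an alkene from a bicyclooctadiene to an arene.

The saddle point and the minima on both sides were optimised at B3LYP-D3(BJ)/def2-SVP, and every other level is a single point on those geometries. How high is the barrier to this loss of ethylene, and how far does that number differ from one level to another? Which way does each change of level take it?

The level is B3LYP-D3(BJ)/def2-SVP in the gas phase and the energies are given in electronic energy, unless something else is named; a barrier is counted from the reactant at its lowest located minimum.

Begin with a swap of the basis set alone: going from B3LYP-D3(BJ)/def2-SVP to B3LYP-D3(BJ)/6-31G(d)//B3LYP-D3(BJ)/def2-SVP, in electronic energy in the gas phase, moves the barrier, counted from the reactant at its lowest located minimum, by 0.3 kcal/mol, which counts as about the same. The two remaining levels carry another functional, each with its own basis set. For the one with the triple-split name, going from B3LYP-D3(BJ)/def2-SVP to M06-2X/6-311+G(d,p)//B3LYP-D3(BJ)/def2-SVP, in electronic energy in the gas phase, raises the barrier, counted from the reactant at its lowest located minimum, by 4.2 kcal/mol. For the last one, going from B3LYP-D3(BJ)/def2-SVP to M06-2X/6-31G(d)//B3LYP-D3(BJ)/def2-SVP, in electronic energy in the gas phase, raises the barrier, counted from the reactant at its lowest located minimum, by 5.5 kcal/mol.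

As for the barriers themselves, the barrier in electronic energy above the reactant at its lowest located minimum in the gas phase, always with the saddle point and the minima on both sides as optimised at B3LYP-D3(BJ)/def2-SVP, comes to 28.2 kcal/mol at B3LYP-D3(BJ)/def2-SVP, 27.8 kcal/mol at B3LYP-D3(BJ)/6-31G(d), 32.3 kcal/mol at M06-2X/6-311+G(d,p) and 33.6 kcal/mol at M06-2X/6-31G(d).

Now the reaction energies, for the starting material against the arene and ethylene. The calculation arrives at a -0.7 kcal/mol reaction energy in electronic energy between the separate, relaxed molecules of the two sides at B3LYP-D3(BJ)/def2-SVP in the gas phase. Beside it stands a -0.9 kcal/mol reaction energy in electronic energy between the separate, relaxed molecules of the two sides at B3LYP-D3(BJ)/6-31G(d)//B3LYP-D3(BJ)/def2-SVP in the gas phase. The other functional gives a 2.3 kcal/mol reaction energy in electronic energy between the separate, relaxed molecules of the two sides at M06-2X/6-311+G(d,p)//B3LYP-D3(BJ)/def2-SVP in the gas phase. Its last entry is a 4.3 kcal/mol reaction energy in electronic energy between the separate, relaxed molecules of the two sides at M06-2X/6-31G(d)//B3LYP-D3(BJ)/def2-SVP in the gas phase.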